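Bonds to make in `C=C[C:5]#[N+:8][O-:1].C[C:6](c1ncco1)=[O:2]>>C=C[C:5]1=[N:8][O:1][C@@:6](C)(c2ncco2)[O:2]1`: C5-O2 and O1-C6. The step drawn here, read from left to right, is a 1,3-dipolar cycloaddition of a nitrile oxide to a carbonyl group.

On the left stands the nitrile oxide. Its reacting chain runs C5, N8, O1: C5 is triple-bonded to N8, N8 carries the formal plus charge, and O1, singly bonded to N8, carries the formal minus charge. Beyond the chain, C5 bears a vinyl group, and its carbon-carbon double bond is drawn the same on both sides of the arrow. The partner is a ketone. C6 is the carbonyl carbon, double-bonded to O2, and it bears a methyl group and an oxazole ring. That ring has five atoms, one nitrogen and one oxygen among them, and it joins C6 through the ring carbon lying between its nitrogen and its oxygen. The ring and the methyl group are drawn unchanged in the product.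

Now the pairing of the ends. C5 takes O2 and O1 takes C6: the carbon end of the nitrile oxide meets the carbonyl oxygen, and its oxygen end meets the carbonyl carbon. C5-N8 drops to a double bond. O2-C6 drops to a single bond. N8 and O1 stay joined by a bond drawn single, and the product is drawn with no formal charges. New in the product is a five-membered ring of C5, N8, O1, C6 and O2: two carbons, two oxygens, one nitrogen. C5 now bears the vinyl group, N8 and O2; C6 is a stereocentre bearing O1, O2, the methyl group and the oxazole ring.

On geometries from B3LYP-D3(BJ)/def2-SVP throughout: electronic energies in the gas phase, with barriers from the separated molecules. The barrier of this step: 8.1 kcal/mol at B3LYP-D3(BJ)/def2-SVP; 11.4 kcal/mol at B3LYP-D3(BJ)/def2-TZVP; the move, +3.3 kcal/mol. Eight of ten of the 53 steps of its class computed alike show a move between +1.5 kcal/mol and +3.6 kcal/mol, with a median of +2.7 kcal/mol: this step lies inside that span. Add the class's median to a barrier at B3LYP-D3(BJ)/def2-SVP: in eight of ten or more of these steps the sum lay within 1.2 kcal/mol of the barrier at B3LYP-D3(BJ)/def2-TZVP; on a next step of the class allow for as much. For this step too the sum came within the allowance: 10.8 kcal/mol, 0.6 kcal/mol from its barrier at B3LYP-D3(BJ)/def2-TZVP; taken as it is, the barrier at B3LYP-D3(BJ)/def2-SVP misses that at B3LYP-D3(BJ)/def2-TZVP by 3.3 kcal/mol; this step is itself among the 53 steps counted.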